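In the step `[CH:4]#[N+:7][CH2-:6].O=[N+]([O-])[C:8]1=[CH:9]CCC1>>O=[N+]([O-])[C@@:8]12CCC[C@@H:9]1[CH2:6][N:7]=[CH:4]2`, the nitro group sits on C8, and C8 is joined by a double bond to C9, which carries one hydrogen. That double bond stands in a five-membered ring of carbon atoms, and three methylene groups complete the ring.

The other reactant is a chain of three heavy atoms. C4 stands at one end, with one hydrogen and a triple bond to N7. N7 bears the positive formal charge and is bonded to C6. C6, a methylene end, bears the negative formal charge.

The step drawn here, read from left to right, is a 1,3-dipolar cycloaddition of a nitrile ylide to an alkene.

Two bonds form, C4-C8 and C6-C9, and C8-C9 drops to a single bond. The product holds two five-membered rings that share one bond. In it, C8 carries the nitro group and has no hydrogen, while C9 keeps its hydrogen. C4 keeps its hydrogen too and now has a double bond to N7. C6 remains a methylene group, standing between N7 and C9, and the formal charges on N7 and C6 are gone.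

For what comes next, unless the sentence names something else, read every energy as electronic energy at B3LYP-D3(BJ)/def2-SVP in the gas phase and every barrier as measured from the complex of the two partners. Likewise, by bond order is meant the Wiberg bond order in the IAO basis, by charge the IAO charge.

Where do C4 and C8, and C6 and C9, stand on the climb? Once 25% of the stretch of the path in which the bonds change lies behind, the electronic energy at B3LYP-D3(BJ)/def2-SVP in the gas phase has come to 6.3 kcal/mol above the complex of the two partners; C4-C8 measures 2.53 Å (bond order 0.14), C6-C9 measures 2.46 Å (0.20).

Where does the transition state lie? 31% of the stretch of the path in which the bonds change lies before the transition state. Judged by how far the bond changes have come at the transition state, 22% on average (under 40% early, over 60% late), the transition state is early; the per cent of the stretch says where it lies on the way, which is another measure. Along the path the bonds change in one stage.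

How high does the transition state stand? The calculation finds a 6.5 kcal/mol barrier in electronic energy above the complex of the two partners at B3LYP-D3(BJ)/def2-SVP in the gas phase. Beside it stands an 8.2 kcal/mol barrier in electronic energy above the complex of the two partners at ωB97M-V/def2-TZVP//B3LYP-D3(BJ)/def2-SVP in the gas phase.

The two new bonds deserve another look. C4-C8 joins the carbon with the hydrogen to the ring carbon with the nitro group, and C6-C9 joins the methylene end to the ring carbon with its hydrogen. How do C4-C8 and C6-C9 stand beyond the transition state? Once 73% of the stretch of the path in which the bonds change lies behind, the electronic energy at B3LYP-D3(BJ)/def2-SVP in the gas phase has come to 22.4 kcal/mol below the complex of the two partners; C4-C8 measures 2.03 Å (bond order 0.65), C6-C9 measures 1.87 Å (0.83).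

At 73% of that stretch the path is not yet at its end: the energy there lies 41.4 kcal/mol above the minimum at the product end of the path. The step as a whole comes with a -63.8 kcal/mol reaction energy in electronic energy between the minima at the two ends of the path at B3LYP-D3(BJ)/def2-SVP in the gas phase. This step's reaction energy is better taken from ωB97M-V/def2-TZVP, which on the same geometries gives -71.5 kcal/mol.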